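`N#CC[N:6]=[N+:1]=[N-:4].COC(=O)C[C:8]#[CH:9]>>COC(=O)C[c:8]1[n:6](CC#N)[n:1][n:4][cH:9]1`

`COC[N:6]=[N+:1]=[N-:4].COC(=O)C[C:8]#[CH:9]>>COC[n:6]1[n:1][n:4][cH:9][c:8]1CC(=O)OC`

The two reactions shown share their class: either one, taken from left to right as drawn, is a 1,3-dipolar cycloaddition of an azide to an alkyne.

Both reactions start from the same alkyne, `[CH:9]#[C:8]CC(=O)OC`, whose terminal carbon C9 carries hydrogen and whose inner carbon C8 carries a methylene group leading to the methyl ester. Its partner on the left-hand side is the azide `N#CC[N:6]=[N+:1]=[N-:4]` in the cyanomethyl member and the azide `COC[N:6]=[N+:1]=[N-:4]` in the methoxymethyl member. Each azide holds an open chain of three nitrogens, N6, N1 and N4, with a formal positive charge on N1 and a formal negative charge on N4. Each right-hand side is a single molecule: `COC(=O)C[c:8]1[cH:9][n:4][n:1][n:6]1CC#N` in the cyanomethyl member and `COC[n:6]1[n:1][n:4][cH:9][c:8]1CC(=O)OC` in the methoxymethyl member. Its ring has five atoms, three nitrogens and two carbons, and it carries no formal charge. Two bonds are new in both reactions: N6-C8 and N4-C9. The triple bond between C8 and C9 and the double bond between N1 and N6 are gone as drawn, and each of these pairs of atoms remains bonded as neighbours in the ring. The one group that is changed stands on N6: cyanomethyl in the cyanomethyl member, methoxymethyl in the methoxymethyl member. On the left-hand side it sits on the end atom of the azide chain, an atom whose bonds change. On the right-hand side it sits on that same atom, now a ring nitrogen bonded to C8.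

A reaction energy is, for both members, the difference between the separate, relaxed molecules of the two sides, left-hand side subtracted from right-hand side; structures are not part of the comparison: reactants and products are those optimised at B3LYP-D3(BJ)/def2-SVP for both levels; gas phase and electronic energy are common to the four reaction energies; which member has the lower, that is the more negative, reaction energy is said only for differences above 1.0 kcal/mol.

Taken at B3LYP-D3(BJ)/def2-SVP, the reaction energy is -79.7 kcal/mol in the cyanomethyl member's case and -78.8 kcal/mol in the methoxymethyl member's; with a difference of 0.9 kcal/mol no lower member is named.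

The cyanomethyl member's reaction energy at B3LYP-D3(BJ)/def2-TZVP amounts to -70.7 kcal/mol, the methoxymethyl member's to -69.5 kcal/mol; the two differ by 1.2 kcal/mol, with the cyanomethyl member the lower.

On paper, the methoxymethyl member's reaction forwards and the cyanomethyl member's backwards add up to an exchange, whose energy is the methoxymethyl member's reaction energy less the cyanomethyl member's.

As the level changes, the cyanomethyl member's reaction energy shifts by +9.0 kcal/mol, the methoxymethyl member's by +9.3 kcal/mol; the difference was +0.9 kcal/mol and becomes +1.2 kcal/mol: a change of 0.3 kcal/mol.

The count for this class covers 697 pairs built from 504 reactions: a pair's difference changes by a median of 0.5 kcal/mol, against 8.3 kcal/mol for a reaction energy alone, both as sizes; in eight pairs out of ten the change is 0.9 kcal/mol or less; of 438 pairs with a lower member at B3LYP-D3(BJ)/def2-SVP, that member is still the lower at B3LYP-D3(BJ)/def2-TZVP in 390, the other one in none, and the call is too close in 48; this pair is one of the pairs counted for the class.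

Looking ahead to the next pair of this class, take the difference at B3LYP-D3(BJ)/def2-TZVP to be its value at B3LYP-D3(BJ)/def2-SVP: within 0.9 kcal/mol of that value eight times out of ten; the ranking is kept in 390 of 438 ranked pairs; for a single reaction energy the median shift is 8.3 kcal/mol: at least twice a difference's 0.5 kcal/mol; the counts compare one setting with the other and give no verdict on either level.

This pair's own difference changes by 0.3 kcal/mol between the two settings, within the rule's 0.9 kcal/mol; no ranking can be given at B3LYP-D3(BJ)/def2-SVP; at B3LYP-D3(BJ)/def2-TZVP the cyanomethyl member is the lower.

How often such an estimate holds was counted on some computed cases of the class; for further cases it may hold less often.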